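The trifluoroacetyl member is `C[C:9](C)(C(=O)C(F)(F)F)[C:3](=O)[N:8]=[N+:2]=[N-:7]>>C[C:9](C)(C(=O)C(F)(F)F)[N:8]=[C:3]=O.[N:2]#[N:7]`, and the 1,3-dioxolan-2-yl member is `C[C:9](C)(C1OCCO1)[C:3](=O)[N:8]=[N+:2]=[N-:7]>>C[C:9](C)(C1OCCO1)[N:8]=[C:3]=O.[N:2]#[N:7]`. One class holds both reactions shown: taken from left to right as drawn, either one is a Curtius rearrangement.

The single change between the two structures is the group on C9: a trifluoroacetyl group in the trifluoroacetyl member, a 1,3-dioxolan-2-yl group in the 1,3-dioxolan-2-yl member. The first is attached through its carbonyl carbon, the second through the ring carbon between its two oxygens. The left-hand side of each reaction is one molecule, an acyl azide, in which C9 is bonded to the carbonyl carbon C3 and C3 carries the azide chain N8, N2, N7. The right-hand side of each is two molecules, an isocyanate and dinitrogen. In both members the right-hand side has one new bond, C9-N8, and two bonds are gone, C9-C3 and N8-N2. C3-N8 rises to a double bond, giving the isocyanate chain of N8, C3 and the carbonyl oxygen. N2 and N7 are the two atoms of the dinitrogen, joined by a triple bond. On both sides the changed group sits directly on C9, itself an atom whose bonds change.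

Reaction energies are ranked with their signs, the more negative being the lower, and not ranked at 1.0 kcal/mol or less apart; the reaction energies compared come from the single level B3LYP-D3(BJ)/def2-SVP, for the gas phase; the structures of reactants and products were optimised once, at B3LYP-D3(BJ)/def2-SVP, and their harmonic frequencies come from that level too; both reaction energies are defined alike: the difference between the separate, relaxed molecules of the two sides, with the left-hand side subtracted; in the zero-point-corrected energy each molecule's electronic energy is raised by the zero-point energy of its harmonic vibrations. The trifluoroacetyl member has a reaction energy of -44.2 kcal/mol in electronic energy, the 1,3-dioxolan-2-yl member one of -48.4 kcal/mol; the two differ by 4.2 kcal/mol, with the 1,3-dioxolan-2-yl member the lower. The reaction energies in the zero-point-corrected energy are -46.7 kcal/mol (the trifluoroacetyl member) and -51.0 kcal/mol (the 1,3-dioxolan-2-yl member), so that the 1,3-dioxolan-2-yl member lies 4.3 kcal/mol lower. The difference, the 1,3-dioxolan-2-yl member's reaction energy less the trifluoroacetyl member's, is itself a reaction energy: that of a formal exchange, the 1,3-dioxolan-2-yl member's reaction run forwards and the trifluoroacetyl member's run backwards. The trifluoroacetyl member's reaction energy shifts by -2.5 kcal/mol between electronic energy and the zero-point-corrected energy; the 1,3-dioxolan-2-yl member's shifts by -2.6 kcal/mol; the difference reads -4.2 kcal/mol in electronic energy and -4.3 kcal/mol in the zero-point-corrected energy and so changes by 0.1 kcal/mol. The count for this class covers 297 pairs built from 203 reactions: by size, reaction energies shift by 2.6 kcal/mol in the median and differences change by 0.1 kcal/mol; eight in ten differences change by no more than 0.2 kcal/mol; for the 148 pairs that can be ranked in electronic energy, the ranking in the zero-point-corrected energy is the same in 138, reversed in none and too close to call in 10; that count includes this pair. In the case of one more pair from this class, the difference in electronic energy is kept as the estimate in the zero-point-corrected energy, with 0.2 kcal/mol either way covering eight cases out of ten; of the 148 ranked pairs the ranking survives in 138; the 0.1 kcal/mol of a difference compares with 2.6 kcal/mol for a reaction energy on its own: at least double; what is measured is the change of the kind of energy, not the error of the harmonic treatment. For this pair the rule is off by 0.1 kcal/mol, a miss within the 0.2 kcal/mol that covers eight pairs in ten; the 1,3-dioxolan-2-yl member stays the lower member, in electronic energy and in the zero-point-corrected energy.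

How often such an estimate holds was counted on some computed cases of the class; for further cases it may hold less often.

With the geometries unchanged, a better level, ωB97M-V/def2-TZVP, gives electronic reaction energies of -53.8 kcal/mol for the trifluoroacetyl member and -57.8 kcal/mol for the 1,3-dioxolan-2-yl member.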